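`[BH3-:5][NH3+:4].CC(C)[N:8]=[C:3](C)C>>[BH2:5][NH2:4].CC(C)[NH:8][CH:3](C)C`

`[BH3-:5][NH3+:4].C[C:3](C)=[N:8]c1cccc(F)c1>>[BH2:5][NH2:4].C[CH:3](C)[NH:8]c1cccc(F)c1`

Taken from left to right as drawn, each of the two reactions is a transfer of two hydrogens from an amine borane to an imine.

One group separates the two structures: the group on N8, an isopropyl group in the isopropyl member and a 3-fluorophenyl group in the 3-fluorophenyl member. On the left-hand side of each reaction stand two molecules. One is the amine borane, in which N4 carries H4, B5 carries H5, and formal charges of opposite sign lie on B5 and N4. The other is an imine, with a double bond between C3 and N8. The right-hand side also holds two molecules: the neutral molecule of B5 and N4, which carries neither H4 nor H5, and an amine in which C3 carries the former H5 and N8 carries the former H4. In both reactions, H4-N8 and H5-C3 form, H4-N4 and B5-H5 break, and C3-N8 drops to a single bond. The changed group sits directly on N8, one of the atoms whose bonds change, on both sides of each reaction. Relative to C3, the group stands on the neighbouring atom.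

Either member's reaction energy is a difference between the separate, relaxed molecules of the two sides: right-hand side less left-hand side; two reaction energies within 1.0 kcal/mol of each other are too close to call; otherwise the more negative one is named as the lower; the same structures, those optimised at B3LYP-D3(BJ)/def2-SVP, are used at both levels; what is compared throughout is the electronic reaction energy in the gas phase.

Taken at B3LYP/def2-SVP, the reaction energy is -24.9 kcal/mol in the isopropyl member's case and -29.3 kcal/mol in the 3-fluorophenyl member's; the difference comes to 4.4 kcal/mol, and the lower value belongs to the 3-fluorophenyl member.

The reaction energies at B3LYP-D3(BJ)/def2-SVP are -25.7 kcal/mol (the isopropyl member) and -29.6 kcal/mol (the 3-fluorophenyl member), so that the 3-fluorophenyl member lies 3.9 kcal/mol lower.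

Run the 3-fluorophenyl member's reaction forwards and the isopropyl member's backwards, on paper: the energy of that exchange is the 3-fluorophenyl member's reaction energy less the isopropyl member's.

The shifts from B3LYP/def2-SVP to B3LYP-D3(BJ)/def2-SVP are -0.8 kcal/mol (the isopropyl member) and -0.3 kcal/mol (the 3-fluorophenyl member): the difference goes from -4.4 kcal/mol to -3.9 kcal/mol, a change of 0.5 kcal/mol.

From 126 reactions of this class 152 pairs were formed and counted: one reaction energy shifts by 0.3 kcal/mol and a pair's difference by 0.2 kcal/mol (median sizes); in eight pairs out of ten the difference changes by 0.7 kcal/mol at most; a lower member is named at B3LYP/def2-SVP in 98 pairs; at B3LYP-D3(BJ)/def2-SVP that member stays lower in 90, gives way in none, and the call is too close in 8; this pair is one of the pairs counted for the class.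

For a pair of the class that was not counted, take the difference at B3LYP-D3(BJ)/def2-SVP to be its value at B3LYP/def2-SVP: within 0.7 kcal/mol of that value eight times out of ten; in 90 of the 98 ranked pairs the lower member stays the same; one reaction energy alone shifts by 0.3 kcal/mol in the median, more than the 0.2 kcal/mol of a difference but short of double; agreement between the two settings is counted; the accuracy of either level is a separate matter.

Held against that rule, this pair's difference changes by 0.5 kcal/mol, within the rule's 0.7 kcal/mol; the 3-fluorophenyl member stays the lower member, at B3LYP/def2-SVP and at B3LYP-D3(BJ)/def2-SVP.

How often such an estimate holds was counted on some computed cases of the class; for further cases it may hold less often.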